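`C/[CH:8]=[CH:5]/[CH:4]=[CH:2]/Cl.C[N:3]=[O:6]`

A methyl group stands on C8 and a chlorine atom on C2, the two termini of the four-carbon diene unit in `C/[CH:8]=[CH:5]/[CH:4]=[CH:2]/Cl`. C5 and C4, the inner carbons of that unit, each carry one hydrogen and no other group; C8 and C2 also carry one hydrogen apiece, and each of the two double bonds of the unit is drawn trans. The partner is nitrosomethane, `C[N:3]=[O:6]`, in which a methyl group stands on N3 and O6 is a terminal atom, bonded to N3 alone and bearing no hydrogen. Neither atom of that pair carries a formal charge.

The whole reaction is `C/[CH:8]=[CH:5]/[CH:4]=[CH:2]/Cl.C[N:3]=[O:6]>>C[C@@H:8]1[CH:5]=[CH:4][C@H:2](Cl)[O:6][N:3]1C`. The two molecules join at both termini of the diene unit: C8-N3 forms, and C2-O6 forms. Within the unit, C8-C5 drops to a single bond, C4-C2 drops to a single bond, and C5-C4 rises to a double bond. In the partner, N3-O6 drops to a single bond. No atom leaves either molecule, and the product, `C[C@@H:8]1[CH:5]=[CH:4][C@H:2](Cl)[O:6][N:3]1C`, holds every atom of both.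

That product is a six-membered ring of four carbons, one nitrogen and one oxygen. Going round it, C8 is joined to C5, C5 to C4, C4 to C2, C2 to O6, O6 to N3, and N3 back to C8. The methyl group of the diene stays on C8, now a ring carbon bonded to N3. The chlorine atom stays on C2, now a ring carbon bonded to O6. The methyl group of the partner stays on N3, which lies between C8 and O6 in the ring. C8 and C2 each bear four different substituents, and the product is drawn with a defined configuration at each of these two stereocentres.

This reaction's class has a card, which rests on 54 reactions of our own computing; each is, as drawn, a hetero-Diels-Alder reaction of a diene with a heterodienophile, and has a path that joins its two ends; all of them are computed here along the path that takes the exo approach, form pairings other than those of a cyclopentadiene, a furan, butadiene or a 1-substituted open-chain diene with an aliphatic aldehyde, and have 7 to 10 non-hydrogen atoms in all. Energies are electronic energies at ωB97M-V/def2-TZVP//B3LYP-D3(BJ)/def2-SVP in the gas phase; a barrier counts from the separated molecules. The card's median barrier is 22.3 kcal/mol, and eight of ten of its barriers lie between 19.9 kcal/mol and 29.4 kcal/mol. As an estimate for a member left out, the median of the others has a mean absolute error of 2.8 kcal/mol; for 52% of the members it lies within two kcal/mol. For this reaction the estimate, the median of the other members, is 22.3 kcal/mol. The barrier from the calculation itself is 20.7 kcal/mol. Against the card's middle eight tenths this barrier lies inside the span. The estimate missed by 1.6 kcal/mol, too high; that is smaller than the card's mean error of 2.8 kcal/mol. At the saddle point, for C8-N3 the card's middle eight tenths run from 1.74 Å to 2.08 Å, the card's estimate is 1.95 Å, the calculated length 1.93 Å; for C2-O6 the card's middle eight tenths run from 2.00 Å to 2.30 Å, the card's estimate is 2.19 Å, the calculated length 2.29 Å. By how far its bonds have changed, this is an early transition state.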